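`O[C:6](CC=[CH2:1])=[O:3]`

Start with the ring of four reacting atoms at the saddle point, C6, C1, H1 and O3, in this step: `O[C:6](CC=[CH2:1])=[O:3]>>O[C:6]1([OH:3])CC=[CH:1]1`. A carbon-carbon bond forms, a hydrogen-oxygen bond forms, a carbon-hydrogen bond breaks and a carbon-oxygen double bond becomes a single bond: this step and the other members of its class, steps that start from one molecule, taken from two public data sets and computed anew, share this pattern of bonds. Membership goes by the changing bonds and by which of them share an atom, not by what else the molecule bears; the largest member has 10 non-hydrogen atoms.

Reading the reactant, `[CH2:1]=CC[C:6](=[O:3])O`, for later me: it's a neutral carboxylic acid on an unbranched chain of four carbons. C6 is the carboxyl carbon. It carries the hydroxyl group, the carbonyl oxygen O3 and a methylene group. That methylene group joins C6 to the inner carbon of a terminal carbon-carbon double bond. C1 is the outer alkene carbon, with two hydrogens on it, and H1 is one of those two. So C6 and C1 are the two ends of the chain, with no bond between them as drawn.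

Now the changes. C1-H1 breaks and O3-H1 forms, which puts H1 on the carbonyl oxygen. C6-O3 drops to a single bond. C6-C1 forms between the chain ends. The product, `O[C:6]1([OH:3])[CH:1]=CC1`, is a cyclobutene, and its new ring of four carbons is closed by C6-C1. C6 now bears two hydroxyl groups, one of them O3 with the former H1 on it, and C1 is left with a single hydrogen.

One level throughout, B3LYP-D3(BJ)/def2-SVP, gas phase, geometries and harmonic frequencies included; in this class one molecule passes through the saddle point; each barrier is taken from the minimum at the reactant end of the path. No vibration is ever at rest; what all of them keep at absolute zero is the zero-point energy, and its change enters the barrier. A correction of -3.1 kcal/mol leads from this step's barrier of 87.1 kcal/mol in electronic energy to 84.0 kcal/mol with zero-point energy. In the 96 steps counted for this class the median correction is -3.5 kcal/mol, four in five from -4.5 kcal/mol to -2.6 kcal/mol; this step's correction lies inside that range. With only the electronic barrier of a further step in hand: take off 3.5 kcal/mol, keep 1.0 kcal/mol as margin; at least four of five counted steps lay inside. Here: 87.1 kcal/mol less 3.5 kcal/mol leaves 83.6 kcal/mol, against 84.0 kcal/mol computed: 0.4 kcal/mol apart, inside the margin.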